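On seeing `C=[CH:4][CH:8](N)[C:9](=[O:2])[N:3](C)C` set beside `N[CH:8]=[C:9]=[O:2]` and `C=[CH:4][N:3](C)C`, the forecaster thought of a ring of four reacting atoms, namely C4, C8, C9 and N3. To the forecaster, the nitrogen of the dimethylamide group would hand itself over from the carbonyl carbon to the vinylic carbon. The forecaster counted the cost in bonds. It reasoned that two strong single bonds would have to be given up against one new single bond and one new pi bond in the ketene fragment. The forecaster judged that the conjugated amide bond would be expensive to give up. It reasoned that the lone pair on N3 would have to leave that conjugation in order to reach C4. The four-membered arrangement was thought to offer poor orbital overlap. Two things should ease the cost, in the forecaster's view. The forecaster argued that a trigonal vinylic carbon could take up the nitrogen through its pi system. It thought that the amino group on C8 could stabilise charge developing there. Even with these aids the forecaster expected a very high barrier. From the balance of bonds the forecaster inferred that the products should lie high above the reactant, and it concluded that the transition state should therefore look like the products. The forecaster pictured C8-C4 as substantially stretched at that point. It expected N3-C4 to be largely made there, though longer than in the finished enamine. Its commitment was that the transition state would be late.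

What can be read off the drawn structures is this. In the reactant, C8 carries the amino group, the vinyl group through C4, and the carbonyl carbon C9, which in turn bears O2 and N3 with its two methyl groups. In the products, N3 sits on C4. Between the two pictures N3-C4 forms, while C8-C4 breaks and N3-C9 breaks. C8-C9 rises to a double bond, so the fragment with the amino group becomes a ketene.

The RGD1 data set gives the saddle point and the energies: electronic energies at B3LYP-D3/TZVP in the gas phase, each side as the set optimised it, each molecule on its own. Ours, on the set's geometries, are the bond orders (Wiberg, IAO basis) and the IAO charges, at B3LYP-D3(BJ)/def2-SVP. The set assigned the saddle point to this reaction with a trained classifier, and it reports no path followed from it at a DFT level.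

The geometry of the four-membered ring comes next. For the new bond the optimised saddle point has N3-C4 at 1.65 Å at the transition state. On this distance: the forecast of 1.55 Å for N3-C4 is 0.10 Å shorter than the calculated value and counts as a hit. The carbon-carbon bond that is given up appears as C8-C4 at 1.90 Å. The forecast of 2.10 Å for C8-C4 is 0.20 Å longer than the calculated value. The amide bond completes the ring, with N3-C9 at 1.56 Å.

The bond orders describe the same picture in another measure. They show N3-C4 with a bond order of 0.68, and the bond order of N3-C9 at the transition state, 0.78, is larger than that of C8-C4, 0.53. The two bonds of the ketene fragment appear as C8-C9 with a bond order of 1.13 at the transition state and C9-O2 with a bond order of 1.76.

Each bond order can be set against its values in the reactant and in the products. For the bond to the vinylic carbon, N3-C4 has made 59% of its change in bond order at the transition state. For the two bonds that are given up, C8-C4 has made 47% of its change in bond order, and N3-C9 has made 36% of its change in bond order. Of the two bonds at nitrogen it can be said that at the transition state, N3-C4 is further along than N3-C9. Over the whole set, the three forming and breaking bonds have made 47% of their change in bond order on average at the transition state, and the calculation assigns a synchronicity of 0.88 at the transition state. As to the look of the saddle point, the blind forecast that the transition state would be late does not hold: the transition state is central.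

The energies close the account. The two products correspond to a reaction energy of 42.1 kcal/mol. For the back reaction there is a reverse barrier above the separate products that comes to 39.0 kcal/mol. In the forward direction the data set has an 81.1 kcal/mol barrier above the reactant. Concerning this height, the blind forecast of 85.0 kcal/mol for the barrier lies 3.9 kcal/mol over the calculated value.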